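`C[Se@@:8](=[O:7])[CH2:4][CH2:6]c1ccc(C#N)cc1`

You have three bonds to make or break here, H6-O7, H6-C6 and C4-Se8, and two more, C6-C4 and Se8-O7, whose orders have to change, so read them on the reaction as drawn: `C[Se@@:8](=[O:7])[CH2:4][CH2:6]c1ccc(C#N)cc1>>C[Se:8][OH:7].N#Cc1ccc([CH:6]=[CH2:4])cc1`. The step drawn here, read from left to right, is a selenoxide syn elimination.

What stands on the left? One molecule, a selenoxide. Its selenium, Se8, carries a methyl group, the oxygen O7 on a double bond, and the methylene carbon C4, and the structure marks Se8 as a stereocentre. C4 bears two hydrogens and is bonded to C6, another methylene carbon. C6 bears H6, one other hydrogen and a benzene ring, and that ring has a cyano group at the para position.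

Where are the atoms that react? H6 is on C6, O7 is on Se8, and C4 links C6 to Se8. All of them belong to the one molecule, and the ring and its cyano group are drawn the same on both sides.

Which bonds change? One bond forms, H6-O7. Two bonds break, H6-C6 and C4-Se8. C6-C4 rises to a double bond. The bond between selenium and oxygen stays in place, drawn double on the left and single on the right.

And what do you have on the right? Two molecules. One is a styrene with the cyano group para to its new double bond, where C6 now bears the ring and one hydrogen, and C4 bears two hydrogens. The other is a small selenium compound in which Se8 holds the methyl group and O7, and O7 now bears the former H6 as a hydroxyl group.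

In this class one molecule passes through the saddle point; level, geometries and harmonic frequencies: B3LYP-D3(BJ)/def2-SVP, gas phase; both barriers count from the reactant at its lowest located minimum. The energy that vibrations keep at absolute zero, the zero-point energy, differs between starting point and saddle point: that difference is added. In electronic energy 18.2 kcal/mol, with zero-point energy 14.4 kcal/mol: this reaction's correction comes to -3.8 kcal/mol. 69 reactions of the class are counted: their median correction is -3.6 kcal/mol, and four of five run from -3.9 kcal/mol to -3.3 kcal/mol. Taking 3.6 kcal/mol off the electronic barrier of each of these reactions gave the one with zero-point energy to within 0.3 kcal/mol in at least four cases in five: the margin to keep. 18.2 kcal/mol less 3.6 kcal/mol leaves 14.6 kcal/mol; computed: 14.4 kcal/mol; the gap, 0.2 kcal/mol, lies inside the margin.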